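`C/C(c1ccco1)=[C:2]1/[CH2:3][C:9](=O)[O:7]1`

C3-C2 and C9-O7 have to break, and C3-C9 and O7-C2 have to rise to double bonds, in `C/C(c1ccco1)=[C:2]1/[CH2:3][C:9](=O)[O:7]1>>CC(c1ccco1)=[C:2]=[O:7].O=[C:9]=[CH2:3]`. The step drawn here, read from left to right, is a [2+2] cycloreversion of a 4-alkylidene beta-lactone to two ketenes.

What is the reactant? Its core is a four-membered ring of C2, C3, C9 and O7: three carbons and one oxygen. O7 links C2 to C9, C3 links the same two carbons on the other side, and all four ring bonds are drawn single.

What sits at the reacting atoms? C3 is a methylene carbon, with two hydrogens beside its two ring bonds. C9 bears a carbonyl oxygen outside the ring, joined by a double bond. C2 bears an exocyclic double bond to a carbon that carries a methyl group and a furan ring, attached through the furan carbon next to the furan oxygen. O7 bears nothing beyond its two ring bonds.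

How do the changing bonds lie in the ring? They form two opposite pairs. C3-C2 stands across the ring from C9-O7, the two that break; C3-C9 stands across from O7-C2, the two that rise to double bonds.

What is new in the products? The ring is gone, and two open molecules stand in its place. In one, C2 now bears a double bond to O7 as well as its double bond to the carbon with the methyl group and the furan ring. In the other, C9 bears double bonds to C3 and to its carbonyl oxygen, and C3 is a methylene end.

On geometries from B3LYP-D3(BJ)/def2-SVP throughout: electronic energies in the gas phase, with barriers from the reactant at its lowest located minimum. From B3LYP-D3(BJ)/def2-SVP to B3LYP-D3(BJ)/def2-TZVP this step's barrier goes from 46.2 kcal/mol to 42.6 kcal/mol: by -3.6 kcal/mol. Of its class 42 steps are computed alike: for them that move has a median of -4.1 kcal/mol, and eight of ten lie between -4.5 kcal/mol and -3.4 kcal/mol: this step lies inside that span. What to allow for on a next step of this class computed alike: 0.7 kcal/mol around the barrier at B3LYP-D3(BJ)/def2-SVP with the class's median added, as in eight of ten or more of these steps. For this step too the sum came within the allowance: 42.1 kcal/mol, 0.5 kcal/mol from its barrier at B3LYP-D3(BJ)/def2-TZVP; without the median added the miss is 3.6 kcal/mol; this step is one of the 42 steps counted. B3LYP-D3(BJ)/def2-TZVP puts this step's barrier too low: on the same geometries ωB97M-V/def2-TZVP gives 49.8 kcal/mol.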